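Two bonds have to form and one has to break in `FC(F)(F)C[C:5]#[CH:4].C[S:9][OH:8]>>C[S@:9]([C:5](CC(F)(F)F)=[CH2:4])=[O:8]`: C4-H8 and C5-S9 form, and O8-H8 breaks. As drawn, from left to right, this step is a syn addition of a sulfenic acid to an alkyne over five centres, giving the vinyl sulfoxide. Partner A is `[CH:4]#[C:5]CC(F)(F)F`, which bears C4 and C5, and partner B is `C[S:9][OH:8]`, which bears H8, O8 and S9. C4 is the terminal carbon of the triple bond and already carries one hydrogen. C5 carries a methylene group, and that methylene carries the trifluoromethyl group. S9 bears a methyl group and O8, and O8 bears H8. C4-C5, drawn triple in partner A, and O8-S9, drawn single in partner B, are both drawn double in the product, where C4 is a methylene end and S9 stands on C5. How long are the three reacting bonds at the saddle point? The optimised structure has lengths of 1.47 Å for C4-H8 and 2.36 Å for C5-S9 and 1.15 Å for O8-H8 at the transition state. For the next question, the bond orders are of Wiberg's kind, in the IAO basis and the charges are IAO charges, at B3LYP-D3(BJ)/def2-SVP. How far has each bond come? At the saddle point, the bond order of C4-H8 at the transition state, 0.35, and that of C5-S9, 0.38, are about the same. The same structure shows an O8-H8 bond order of 0.53 at the transition state and a C4-C5 bond order of 2.37. Do the two bonds to H8 keep pace with each other? Along the path O8-H8 and C4-H8 change together, and O8-H8 and C4-H8 are about equally far along at the transition state. Where does the saddle point lie between the two ends of the step? The three forming and breaking bonds have made 40% of their change in bond order on average at the transition state, and the saddle point is early. The path has a single stage. Which partner gives electrons to the other? Partner B has given up 0.18 e of charge at the transition state, and partner A has taken up 0.18 e of charge at the transition state. Along the path, sulfur goes from S9 with a charge of 0.32 e at the reactant end of the path to S9 with a charge of 0.62 e at the transition state. Which pair of frontier orbitals lies closer in energy? The gap from the HOMO of partner A to the LUMO of partner B at B3LYP-D3(BJ)/def2-SVP, 7.8 eV, is larger than the gap from the HOMO of partner B to the LUMO of partner A at B3LYP-D3(BJ)/def2-SVP, 6.6 eV. For the energies that come next, here the level is ωB97M-V/def2-TZVP//B3LYP-D3(BJ)/def2-SVP in the gas phase, energies are told in electronic energy and a barrier is measured from the separated molecules, save where something else is named. What does it cost to bend each partner into its shape at the saddle point? The electronic distortion energy of partner B at B3LYP-D3(BJ)/def2-SVP in the gas phase, 17.2 kcal/mol, is smaller than that of partner A, 19.3 kcal/mol. Set against this cost, the calculation finds an electronic interaction energy of -29.4 kcal/mol between the two distorted partners at the transition state at B3LYP-D3(BJ)/def2-SVP in the gas phase. How high is the step, then? The computed height is a barrier of 12.9 kcal/mol above the separated molecules, in electronic energy at ωB97M-V/def2-TZVP//B3LYP-D3(BJ)/def2-SVP in the gas phase. Where does the step end? Its end point lies at a reaction energy that comes to -31.4 kcal/mol between the separate, relaxed molecules of the two sides, in electronic energy at ωB97M-V/def2-TZVP//B3LYP-D3(BJ)/def2-SVP in the gas phase.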